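The ring of atoms in which the bonds change can be picked out of the reaction as drawn: `CC(=O)/[CH:7]=[N+:3](/C)[O-:9].N#CC[CH:8]=[CH2:6]>>CC(=O)[C@@H:7]1[N:3](C)[O:9][CH2:6][C@@H:8]1CC#N`. The step drawn here, read from left to right, is a 1,3-dipolar cycloaddition of a nitrone to an alkene.

Which atoms make up that ring? Three come from the nitrone, `CC(=O)/[CH:7]=[N+:3](/C)[O-:9]`: C7, N3 and O9, a chain with a double bond between C7 and N3 and a single bond between N3 and O9. Two come from the alkene, `N#CC[CH:8]=[CH2:6]`: C8 and C6, joined by their double bond. At the saddle point these reacting atoms form a ring of five atoms, and the shape of that transition state is exo, with the carbonyl of the acetyl group s-trans to the C7-N3 double bond.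

Where do the formal charges stand? The nitrone is neutral overall, with a positive charge drawn on N3 and a negative charge drawn on O9. The product, `CC(=O)[C@@H:7]1[N:3](C)[O:9][CH2:6][C@@H:8]1CC#N`, is drawn with neither charge.

Which bonds are new? Two bonds form. C7-C8 joins the carbon of the nitrone to the inner carbon of the alkene, and O9-C6 joins the oxygen of the nitrone to the methylene end of the alkene.

What becomes of the bonds already there? C7-N3 drops to a single bond, and C8-C6 drops to a single bond. N3-O9 is drawn single on both sides of the arrow. No bond breaks in this step as drawn.

What does this step bear at the reacting atoms? C7 carries one hydrogen and an acetyl group, whose carbonyl carbon is bonded directly to C7. N3 carries a methyl group, and O9 carries no substituent. C8 carries one hydrogen and a cyanomethyl group, in which a methylene unit stands between C8 and the cyano group. C6 carries two hydrogens and no substituent.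

How do these groups stand in the product? The ring closes through C7, N3, O9, C6 and C8. The acetyl group stays on C7, the methyl group on N3 and the cyanomethyl group on C8. C6 is a methylene unit bonded to O9 and C8. C7 and C8 are both drawn as stereocentres with a defined configuration.

Energies are electronic, at B3LYP-D3(BJ)/def2-SVP in the gas phase, counted from the complex of the two partners; how far a bond has come means the share made of its change in Wiberg bond order between the path's two ends. This step's barrier is 16.0 kcal/mol and its reaction energy -19.7 kcal/mol. The saddle point in numbers: C7-C8 2.23 Å (bond order 0.37) and O9-C6 2.01 Å (bond order 0.41). The 415 steps of its class, computed alike, have a median of 39% for how far the two forming bonds have come at the saddle point, and eight of ten lie between 30% and 42%; here it is 41% on the mean: this step lies at the upper edge of that span. Cut in two at their median reaction energy, -20.9 kcal/mol, these steps part so: the more downhill half has its saddle points at a median of 37%, the other half at 41%: in this class the bonds have come less far at the saddle points of the more downhill steps; this step is of the less downhill half. From class to class: of the 87 classes computed alike, the third whose median reaction energies are the most downhill (-107.9 kcal/mol to -31.5 kcal/mol) has its classes' saddle points at a median of 27%, the middle third 39%, the third at the uphill end (-9.5 kcal/mol to +39.7 kcal/mol) 51%; this step's class, at -20.9 kcal/mol, is of the middle third; for related steps textbooks know this direction, the more downhill the earlier the saddle point, as the Hammond postulate.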